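Bonds to make and break, read off `COC(=O)[C:8]#[N+:6][N-:7]C.C1C[C:5](=[O:1])C1>>COC(=O)[C:8]1=[N:6][N:7](C)[C:5]2(CCC2)[O:1]1`: C8-O1 and N7-C5 form, O1-C5 drops to a single bond, and C8-N6, triple on the left, is double on the right.

The step drawn here, read from left to right, is a 1,3-dipolar cycloaddition of a nitrile imine to a carbonyl group.

The left side holds two molecules. The nitrile imine, `C[N-:7][N+:6]#[C:8]C(=O)OC`, carries a formal plus charge on N6 and a formal minus charge on N7; the product carries neither charge. A methyl ester group sits on C8, and a methyl group sits on N7. The other molecule is cyclobutanone, `[O:1]=[C:5]1CCC1`, with a four-membered ring of carbon atoms. Its carbonyl carbon is C5 and its carbonyl oxygen is O1.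

Pairing of the ends, as drawn: the carbon end of the nitrile imine, C8, takes the carbonyl oxygen O1, and the nitrogen end, N7, takes the carbonyl carbon C5.

The right side is one neutral molecule, `COC(=O)[C:8]1=[N:6][N:7](C)[C:5]2(CCC2)[O:1]1`. It has a five-membered ring made of two carbons, two nitrogens and one oxygen, and this ring shares a single carbon with the four-membered ring, a spiro arrangement. That shared carbon is C5. Going round the new ring, the atoms are C8, N6, N7, C5 and O1.

Energies, geometries and harmonic frequencies alike come from B3LYP-D3(BJ)/def2-SVP, gas phase; for both reaction energies the reactant side's energy is taken off the product side's: a difference between the separate, relaxed molecules of the two sides; throughout this class two molecules become one. A correction of +4.7 kcal/mol leads from this step's reaction energy of -48.4 kcal/mol in electronic energy to -43.7 kcal/mol with zero-point energy. Zero-point energy is what vibrations hold even at absolute zero; two molecules end as one, so free motion has turned into further vibrations, and the product side holds more zero-point energy. Whatever the class, over 22,029 computed steps in which two molecules become one, the largest with 28 non-hydrogen atoms, the corrections have their median at +4.5 kcal/mol; +3.4 kcal/mol to +5.6 kcal/mol holds four in five; where no class is known, add 4.5 kcal/mol to the electronic reaction energy and keep a margin of 1.1 kcal/mol. That count is mostly of cycloadditions, though, and a whole class of any kind can lie outside its margin. Narrowed to this class (67 counted steps) the median correction is +5.2 kcal/mol and four in five fall between +4.2 kcal/mol and +6.3 kcal/mol; the step told here stands inside that range. With the class known, add 5.2 kcal/mol to a further step's electronic reaction energy to get the one with zero-point energy, with a margin of 1.1 kcal/mol, that range's farthest reach from its median; both margins are on the correction between the two kinds of energy, neither on the level's own error. Here the rule by the count of molecules yields -43.9 kcal/mol and the calculation -43.7 kcal/mol: a gap of 0.2 kcal/mol, inside that rule's margin of 1.1 kcal/mol. With the class known, -48.4 kcal/mol plus 5.2 kcal/mol comes to -43.2 kcal/mol, which leaves 0.5 kcal/mol to the computed -43.7 kcal/mol, inside the class's margin of 1.1 kcal/mol; on this step the rule by the count of molecules is the closer of the two.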